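How high is the barrier when the carbocycle of this amide changes shape? The drawing gives the molecule: `[C@]1(CCN([C:7]([C@H:9]2[CH2:2][CH2:4][C@@:5]([CH2:8][CH2:6]2)([C:3](O)=O)[CH2:1]C)=O)C1)(S(=O)(=O)c1ccc(cc1)F)c1ccc(cc1)C(C(F)(F)F)(C(F)(F)F)F`. No bond forms or breaks: this is a cyclohexane ring moving out of its chair. The moving atoms are C5, C4, C2, C9, C6 and C8, joined in that order, with a bond from C8 back to C5 closing the ring. Coordinates and energies were obtained with a neural network potential named OrbMol v2. C5 and C9 lie opposite each other, linked by the carbon pairs C4-C2 and C8-C6, and these four ring carbons carry only hydrogens. C5 is quaternary: it holds an ethyl group through C1 and a carboxylic acid through C3. C9 holds one hydrogen and the amide carbonyl C7, whose nitrogen belongs to a pyrrolidine ring. That ring bears, on one carbon, a para-fluorophenyl sulfonyl group and a phenyl ring with a heptafluoroisopropyl group at its para position. The stereo marks fix the relative configuration at C5 and C9, yet the drawing leaves several matters open. Which group on C5 points along the ring axis, and how does the group on C9 stand? Is the starting chair the lower of the two? Which form does the ring reach? How far does the puckering go? In the chair, C1 on C5 is equatorial, C3 on C5 is axial and C7 on C9 is axial. The path starts from this chair, which need not be the lower one. A chair lies at the start and a twist-boat at the end. The potential imitates ωB97M-V with def2-TZVPD. The ring's puckering amplitude goes from 0.54 Å in the chair to 0.57 Å in the transition state and to 0.78 Å in the twist-boat. The zero is the starting minimum, in gas-phase electronic energy. The path crosses a saddle point 10.1 kcal/mol above the start. The barrier comes from a single initial conformer. Counted from the start, the final form is 5.0 kcal/mol higher. The twist-boat sits behind a barrier of 5.1 kcal/mol for the way back. This is the first leg of a ring inversion; the way on to the other chair was not computed.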